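What happens to the barrier of this cycloaddition if the methyl group on the diene is replaced by a trifluoromethyl group?

Good question, and we can start with the drawings alone. The trifluoromethyl member joins `FC(F)(F)/[CH:7]=[CH:2]/[CH:6]=[CH2:8]` to `O=C/[CH:5]=[CH:1]/Cl`, and the methyl member joins `C/[CH:7]=[CH:2]/[CH:6]=[CH2:8]` to that same partner. Take the diene first: C8 is its bare methylene end, C7 is the end that carries the varied group, and C2 and C6 sit between them. In the other molecule, C5 carries the aldehyde and C1 carries the chlorine. Two bonds form, C8-C1 and C7-C5, and a six-membered ring closes. C6-C2 rises to a double bond, while C8-C6, C2-C7 and C1-C5 each drop to a single bond. The group we are changing therefore sits directly on a carbon that gains a bond, and that carbon bonds to the aldehyde-bearing C5.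

Now let us see what a forecaster made of these structures. The forecaster reasoned that the methyl group would act as a weak donor and lift the diene's occupied frontier level. The forecaster thought that the trifluoromethyl group would pull electron density away inductively and widen the frontier gap to the electron-poor partner. It argued that the larger group on C7 would also bring a further penalty at the contact with C5, and that both effects would go the same way. The forecaster concluded that the methyl member would have the lower barrier by a clear gap.

What follows is electronic energy at ωB97M-V/def2-TZVP on geometries from B3LYP-D3(BJ)/def2-SVP in the gas phase wherever nothing else is named, with each barrier counted from the separated molecules. Each member's transition state is the exo one; the endo paths are not compared here. The blind forecast that the methyl member would have the lower barrier holds: the barrier in electronic energy above the separated molecules at ωB97M-V/def2-TZVP//B3LYP-D3(BJ)/def2-SVP in the gas phase for the methyl member, 18.0 kcal/mol, is lower than that for the trifluoromethyl member, 19.2 kcal/mol. The blind forecast of 3.5 kcal/mol for the gap by which the methyl member would lie below the other, both barriers taken in electronic energy above the separated molecules at ωB97M-V/def2-TZVP//B3LYP-D3(BJ)/def2-SVP in the gas phase, came out 2.3 kcal/mol too large. With the trifluoromethyl group on C7 in place of the methyl group, the barrier in electronic energy above the separated molecules at ωB97M-V/def2-TZVP//B3LYP-D3(BJ)/def2-SVP in the gas phase of the trifluoromethyl member lies 1.2 kcal/mol above that of the methyl member.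

Next, let us look inside each transition state. For the bonds there, bond orders are Wiberg bond orders in the IAO basis, at B3LYP-D3(BJ)/def2-SVP. The forming bond at the changed carbon is C7-C5, and the one to set beside it is C8-C1. At the transition state of the methyl member, C8-C1 is further along than C7-C5, and C8-C1 is further along than C7-C5 at the transition state of the trifluoromethyl member. The two members are about the same in the mean share of their change in bond order that the two forming bonds have made, the share of its change in bond order that C8-C1 has made and the share of its change in bond order that C7-C5 has made, all at the transition state.

How evenly do the two new bonds develop? The synchronicity at the transition state of the trifluoromethyl member, 0.77, is larger than that at the transition state of the methyl member, 0.66. And where on the path does the saddle point sit? Here the transition state is early in both members.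

Where does the step end? The reaction energy in electronic energy between the separate, relaxed molecules of the two sides at ωB97M-V/def2-TZVP//B3LYP-D3(BJ)/def2-SVP in the gas phase for the trifluoromethyl member, -46.9 kcal/mol, is lower than that for the methyl member, -44.9 kcal/mol. One last look at the two barriers, now on the geometry's own footing: the barrier in electronic energy above the separated molecules at B3LYP-D3(BJ)/def2-SVP in the gas phase for the methyl member, 10.9 kcal/mol, and that for the trifluoromethyl member, 11.6 kcal/mol, are about the same.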